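What barrier does this step have in two kinds of calculation, and what carries over to a next step of its kind?

Let us read the drawing slowly, `CN([CH:9]=[O:3])[C:6]1([OH:1])N[C:5]1(C)C>>CN1[CH:9]([OH:3])[C:5](C)(C)N[C:6]1=[O:1]`: C6 carries a hydroxyl group, O1-H1, and a nitrogen that bears a methyl group and a formyl group, while its neighbour C5 carries two methyl groups. The steps classed with this one are steps that start from one molecule, taken from two public data sets and computed anew; they share one pattern of bonds with it: a carbon-carbon bond forms, a hydrogen-oxygen bond forms, a carbon-carbon bond breaks, a hydrogen-oxygen bond breaks, a carbon-oxygen single bond becomes a double bond and a carbon-oxygen double bond becomes a single bond. The sorting looks at the changing bonds and at which of them share an atom, at nothing beyond in the molecule; the members hold up to 10 non-hydrogen atoms.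

Now to the atoms one at a time. The reactant holds a three-membered ring of C5, C6 and a nitrogen with one hydrogen on it. The formyl carbon C9 carries one hydrogen and is double-bonded to O3. The nitrogen between C6 and C9 joins the formyl group to the ring, which places C9 three bonds from C5, and O3 five bonds from H1. At the saddle point the reacting atoms C5, C9, O3, H1, O1 and C6 form a ring of six atoms, in that order. Two bonds form, C5-C9 and O3-H1. Two bonds break, C5-C6 and O1-H1. C6-O1 rises to a double bond, and C9-O3 drops to a single bond. The product `CN1[C:6](=[O:1])N[C:5](C)(C)[CH:9]1[OH:3]` has a new five-membered ring of C5, C6, C9 and the two nitrogens: C6 is now a carbonyl carbon between those nitrogens, C9 bears the hydroxyl group of O3 and the former H1, and C5, with its two methyl groups, is bonded to C9.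

Both barriers are electronic energies in the gas phase, counted from the minimum at the reactant end of the path, on geometries from B3LYP-D3(BJ)/def2-SVP. +4.7 kcal/mol: by so much this step's barrier moves from B3LYP-D3(BJ)/def2-SVP, 60.6 kcal/mol, to ωB97M-V/def2-TZVP, 65.3 kcal/mol. The class's own record, 178 steps computed alike: a median move of +4.3 kcal/mol, eight of ten from +1.9 kcal/mol to +7.0 kcal/mol: this step lies inside that span. What carries over to a next step computed alike is the barrier at B3LYP-D3(BJ)/def2-SVP plus the class's median, with an allowance of 2.7 kcal/mol, as an estimate of the barrier at ωB97M-V/def2-TZVP: it held in eight of ten or more of these steps. This step's own two misses: 4.7 kcal/mol with nothing added, 0.4 kcal/mol with the median added (64.9 kcal/mol against 65.3 kcal/mol); the second is within the allowance. This step belongs to the 178 steps counted.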